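A: Here is the whole step in one line. `[CuH:4]<-1(<-[CH:2](=[CH2:3]1)CNC(=S)N1[C@H](c2ccc(F)cc2)CC(c2ccccc2)=N1)<-[C]1N(C=CN1c1c(cc(cc1C)C)C)c1c(C)cc(C)cc1C>>[Cu:4](<-[C]1N(c2c(cc(C)cc2C)C)C=CN1c1c(cc(cc1C)C)C)[CH2:3][CH2:2]CNC(=S)N1[C@H](c2ccc(cc2)F)CC(=N1)c1ccccc1`. In the drawing C2-H4 forms while Cu4-H4 and Cu4-C2 break.

B: The drawing shows an insertion of an alkene into a copper-hydrogen bond that leaves copper on the end carbon.

A: Let us read the start first. What sits on the metal?

B: In the starting complex Cu4 holds a dimesityl imidazolylidene carbene. Cu4 also holds H4 directly and the alkene C2-C3 side-on. C3 carries only hydrogens, while C2 carries a methylene group linked to a thiourea. The far nitrogen of the thiourea belongs to a five-membered ring with two nitrogens in it, and that ring bears a fluorophenyl group and a phenyl group.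

A: The drawing leaves some matters open. Which way round does the hydrogen add?

B: The drawing set the direction of addition, the calculation did not find it, and the direction that puts Cu4 on C2 is not told here. OrbMol v2 (a neural network potential) gave structures and energies; the potential was trained to reproduce ωB97M-V/def2-TZVPD, and geometries and energies carry a correction from a small network, which learned at that level from related steps but from none that leave copper on the end carbon.

A: Was any other part of the molecule tried?

B: No other reactive group of the molecule was tried.

A: And which spin state applies?

B: The complex was treated as a singlet throughout.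

A: Now the shape along the step. How does the hydrogen pass from metal to carbon?

B: Cu4-H4 runs from 1.57 Å in the first minimum to 1.62 Å in the transition structure, and at the transition state C2-H4 stands at 1.61 Å.

A: What about the carbons of the alkene?

B: Cu4-C2 is 2.03 Å both in the first minimum and at the saddle point. C2-C3 is 1.38 Å in the first minimum and 1.45 Å at the saddle point.

A: What can you tell me about the second minimum?

B: No bond lengths are quoted for the end, as too few were checked.

A: Then give me the energies.

B: Gas-phase electronic energy is meant, measured from the starting minimum. The step crosses a saddle point 11.5 kcal/mol above the start. A single initial conformer stands behind the barrier. Counted from the start, the final form is 25.3 kcal/mol lower. The profile also gives 36.8 kcal/mol for the reverse step. Zero-point energy is missing from the electronic energies, and a hydrogen moves in this step.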